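How high is the barrier of the step `C[C:3](=O)[O:6]/[CH:5]=[CH:7]\[C:4](c1ccccc1F)=[O:8]>>C[C:3](=O)[O:8]/[C:4](c1ccccc1F)=[CH:7]\[CH:5]=[O:6]`, and which number deserves that name? The acetyl group sits on the enol oxygen O6 through its carbon C3. O6 stands on C5, C5 is double-bonded to C7, and C7 carries C4. C4 bears the fluorophenyl ring and the carbonyl oxygen O8. Across the step, O8-C3 forms and O6-C3 breaks. C4-C7 rises to a double bond, and C5-O6 rises to a double bond. O8-C4 drops to a single bond, and C7-C5 drops to a single bond. The ring stays on C4 and the methyl group stays on C3.

As drawn, from left to right, this step is a 1,5-shift of an acyl group between the two oxygens of an enol ester of a 1,3-dicarbonyl compound.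

The forecaster reasoned that the cis arrangement across C5-C7 would place O8 close to C3. It reasoned that a strong carbon-oxygen bond would have to be substantially broken before the new one to O8 was formed. The forecaster judged O8 a weak nucleophile toward C3. It expected the ortho fluorine to do little beyond mild withdrawal. The forecaster argued that the aryl ketone of the reactant would be a comfortable arrangement. It expected the change from aryl ketone to aldehyde to cost energy, so the step should run uphill.

The height of a barrier needs a convention. What follows is electronic energy at ωB97M-V/def2-TZVP on geometries from B3LYP-D3(BJ)/def2-SVP in the gas phase wherever nothing else is named, with each barrier counted from the reactant at its lowest located minimum. The bare electronic energy comes first, with a 17.0 kcal/mol barrier in electronic energy above the reactant at its lowest located minimum at ωB97M-V/def2-TZVP//B3LYP-D3(BJ)/def2-SVP in the gas phase. The blind forecast of 28.0 kcal/mol for the barrier in electronic energy above the reactant at its lowest located minimum at ωB97M-V/def2-TZVP//B3LYP-D3(BJ)/def2-SVP in the gas phase was 11.0 kcal/mol too high.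

The ladder of energy kinds starts from there. Next on it comes a 16.6 kcal/mol barrier in electronic energy with zero-point energy above the reactant at its lowest located minimum at ωB97M-V/def2-TZVP//B3LYP-D3(BJ)/def2-SVP in the gas phase. Then comes a 16.0 kcal/mol barrier in enthalpy above the reactant at its lowest located minimum at ωB97M-V/def2-TZVP//B3LYP-D3(BJ)/def2-SVP in the gas phase. The following rung is an 18.0 kcal/mol barrier in free energy (harmonic, 1 atm) above the reactant at its lowest located minimum at ωB97M-V/def2-TZVP//B3LYP-D3(BJ)/def2-SVP in the gas phase. A change of standard state brings an 18.0 kcal/mol barrier in free energy (harmonic, 1 M) above the reactant at its lowest located minimum at ωB97M-V/def2-TZVP//B3LYP-D3(BJ)/def2-SVP in the gas phase.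

The treatment of low modes after Grimme gives each vibration an entropy between that of a harmonic oscillator and that of a free rotor, the softer the vibration the closer to the rotor, and it keeps zero-point energy and enthalpy harmonic. That treatment yields a 17.4 kcal/mol barrier in free energy (low modes after Grimme, 1 atm) above the reactant at its lowest located minimum at ωB97M-V/def2-TZVP//B3LYP-D3(BJ)/def2-SVP in the gas phase. Going from electronic energy to free energy (low modes after Grimme, 1 atm) at B3LYP-D3(BJ)/def2-SVP in the gas phase moves the barrier, counted from the reactant at its lowest located minimum, by 0.4 kcal/mol, which counts as about the same. At the other standard state the same treatment yields a 17.4 kcal/mol barrier in free energy (low modes after Grimme, 1 M) above the reactant at its lowest located minimum at ωB97M-V/def2-TZVP//B3LYP-D3(BJ)/def2-SVP in the gas phase.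

The count also has a second starting point, and from it the calculation reports a 14.5 kcal/mol barrier in electronic energy above the minimum at the reactant end of the path at ωB97M-V/def2-TZVP//B3LYP-D3(BJ)/def2-SVP in the gas phase.

Last comes where the step leads. The step has a 0.6 kcal/mol reaction energy in electronic energy between the minima at the two ends of the path at ωB97M-V/def2-TZVP//B3LYP-D3(BJ)/def2-SVP in the gas phase. It shows a -0.3 kcal/mol reaction energy in electronic energy between the minima at the two ends of the path at B3LYP-D3(BJ)/def2-SVP in the gas phase. It carries a 3.0 kcal/mol reaction energy in electronic energy between the separate, relaxed molecules of the two sides at ωB97M-V/def2-TZVP//B3LYP-D3(BJ)/def2-SVP in the gas phase. The blind forecast of 3.0 kcal/mol for the reaction energy in electronic energy between the separate, relaxed molecules of the two sides at ωB97M-V/def2-TZVP//B3LYP-D3(BJ)/def2-SVP in the gas phase was exactly right, which counts as a hit.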